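Notes on this one, starting at the reactant end of the path, where nothing new is bonded yet. The step as drawn: `c1ccc([C:6]#[N+:7][S-:9])cc1.C[Si](C)(C)[C:2]#[CH:5]>>C[Si](C)(C)[c:2]1[c:6](-c2ccccc2)[n:7][s:9][cH:5]1`.

Left partner: `c1ccc([C:6]#[N+:7][S-:9])cc1`. A phenyl ring sits on C6, C6 is triple-bonded to N7, N7 carries the formal plus charge, and S9, bonded to N7, carries the formal minus. So that partner is neutral overall.

Right partner: `C[Si](C)(C)[C:2]#[CH:5]`. C2 bears the trimethylsilyl group, C5 bears the hydrogen, and C2-C5 is drawn as a triple bond. Keep the labels straight when reading the numbers: C2 is the silyl carbon, C5 the one with hydrogen.

Where this has to end up: `C[Si](C)(C)[c:2]1[c:6](-c2ccccc2)[n:7][s:9][cH:5]1`. The product has a five-membered ring. Walk round it as drawn: C2, C6, N7, S9, C5, and back to C2. The new ring therefore contains C6, N7 and S9 from the left partner and C2 and C5 from the right one. Two bonds form, C6-C2 and S9-C5. So the silyl carbon C2 ends up bonded to C6, which keeps the phenyl ring, and C5, which keeps its hydrogen, ends up bonded to S9. Neither the phenyl ring nor the trimethylsilyl group has a bond that forms in this step. C6-N7 and C2-C5, both drawn triple on the left, stand inside the ring on the right.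

As drawn, from left to right, this step is a 1,3-dipolar cycloaddition of a nitrile sulfide to an alkyne. The path runs in one stage.

Two conventions for everything below. The bond orders are of Wiberg's kind, in the IAO basis. Energies are given in electronic energy at B3LYP-D3(BJ)/def2-SVP in the gas phase and a barrier is counted from the complex of the two partners, unless something else is named.

Now the two atom pairs to watch, C6 with C2 and S9 with C5: at 25% of the stretch of the path in which the bonds change, the electronic energy at B3LYP-D3(BJ)/def2-SVP in the gas phase is 15.2 kcal/mol above the complex of the two partners, with C6-C2 at 2.38 Å (bond order 0.21), S9-C5 at 2.66 Å (0.24).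

Where does the transition state lie? The transition state lies at 26% of the stretch of the path in which the bonds change.

How high does it stand? The climb comes out as a 15.2 kcal/mol barrier at B3LYP-D3(BJ)/def2-SVP in the gas phase, in electronic energy, above the complex of the two partners. Right beside that stands a 17.0 kcal/mol barrier at ωB97M-V/def2-TZVP//B3LYP-D3(BJ)/def2-SVP in the gas phase, in electronic energy, above the complex of the two partners.

How far have the bond changes come at that transition state? Judged by how far the bond changes have come at the transition state, 19% on average (under 40% early, over 60% late), the transition state is early; the per cent of the stretch says where it lies on the way, which is another measure.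

Then C6-C2 and S9-C5 once more: at 50% of the stretch of the path in which the bonds change, the electronic energy at B3LYP-D3(BJ)/def2-SVP in the gas phase is 6.1 kcal/mol above the complex of the two partners, with C6-C2 at 2.02 Å (bond order 0.60), S9-C5 at 2.43 Å (0.58).

In the calculation, the point at 50% of that stretch is not the path's end: its energy stands 70.7 kcal/mol above the minimum at the product end of the path. The calculation gives a reaction energy of -64.6 kcal/mol at B3LYP-D3(BJ)/def2-SVP in the gas phase, in electronic energy, between the minima at the two ends of the path.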